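`CC(=O)O/[CH:9]=[CH:5]/[CH:4]=[CH:7]/C.FC[CH:3]=[O:1]`

An acetyloxy group sits on C9 and a methyl group on C7, the two ends of the four-carbon chain C9, C5, C4, C7; C5 and C4 between them carry hydrogen alone. In the aldehyde, C3 is the carbonyl carbon, O1 its oxygen, and a fluoromethyl group sits on C3. The reaction as drawn is `CC(=O)O/[CH:9]=[CH:5]/[CH:4]=[CH:7]/C.FC[CH:3]=[O:1]>>CC(=O)O[C@@H:9]1[CH:5]=[CH:4][C@H:7](C)[C@H:3](CF)[O:1]1`. The step drawn here, read from left to right, is a hetero-Diels-Alder reaction of a diene with a heterodienophile. Two bonds form, C7-C3 and C9-O1. C4-C5 rises to a double bond, while C7-C4, C5-C9 and C3-O1 each drop to a single bond. The product holds a six-membered ring of C9, C5, C4, C7, C3 and O1.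

The saddle point is endo, and in it the reacting atoms form a ring of six atoms. This saddle point and the minima on both sides were optimised at B3LYP-D3(BJ)/def2-SVP, and every other level here is a single point on those geometries. How high is the barrier at each level? How far does the number differ from one level to another? And what becomes of the reaction energy? What follows is electronic energy at B3LYP-D3(BJ)/def2-SVP in the gas phase, with each barrier counted from the separated molecules, wherever nothing else is named.

Start with the two levels that keep the basis set of the optimisation. In electronic energy in the gas phase, the change from B3LYP-D3(BJ)/def2-SVP to B3LYP/def2-SVP//B3LYP-D3(BJ)/def2-SVP raises the barrier, counted from the separated molecules, by 8.9 kcal/mol. For the second of these, in electronic energy in the gas phase, the change from B3LYP-D3(BJ)/def2-SVP to ωB97X-D/def2-SVP//B3LYP-D3(BJ)/def2-SVP raises the barrier, counted from the separated molecules, by 3.2 kcal/mol. Two other basis sets then join that same functional. With the first of them, in electronic energy in the gas phase, the change from B3LYP-D3(BJ)/def2-SVP to ωB97X-D/6-311+G(d,p)//B3LYP-D3(BJ)/def2-SVP raises the barrier, counted from the separated molecules, by 6.2 kcal/mol. With the second, in electronic energy in the gas phase, the change from B3LYP-D3(BJ)/def2-SVP to ωB97X-D/def2-TZVP//B3LYP-D3(BJ)/def2-SVP raises the barrier, counted from the separated molecules, by 8.0 kcal/mol. A further functional closes the sequence: in electronic energy in the gas phase, the change from B3LYP-D3(BJ)/def2-SVP to PBE0-D3(BJ)/def2-TZVP//B3LYP-D3(BJ)/def2-SVP raises the barrier, counted from the separated molecules, by 2.3 kcal/mol.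

The barriers themselves run in the same order. The sequence starts from a 12.5 kcal/mol barrier in electronic energy above the separated molecules at B3LYP-D3(BJ)/def2-SVP in the gas phase. The first single point assigns this saddle point a 21.4 kcal/mol barrier in electronic energy above the separated molecules at B3LYP/def2-SVP//B3LYP-D3(BJ)/def2-SVP in the gas phase. Next comes a 15.7 kcal/mol barrier in electronic energy above the separated molecules at ωB97X-D/def2-SVP//B3LYP-D3(BJ)/def2-SVP in the gas phase. The sequence continues with an 18.7 kcal/mol barrier in electronic energy above the separated molecules at ωB97X-D/6-311+G(d,p)//B3LYP-D3(BJ)/def2-SVP in the gas phase. Then stands a 20.5 kcal/mol barrier in electronic energy above the separated molecules at ωB97X-D/def2-TZVP//B3LYP-D3(BJ)/def2-SVP in the gas phase. The final entry is a 14.8 kcal/mol barrier in electronic energy above the separated molecules at PBE0-D3(BJ)/def2-TZVP//B3LYP-D3(BJ)/def2-SVP in the gas phase.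

Now the reaction energies, again level by level. The step starts here with a -30.7 kcal/mol reaction energy in electronic energy between the separate, relaxed molecules of the two sides at B3LYP-D3(BJ)/def2-SVP in the gas phase. The first single point assigns it a -21.8 kcal/mol reaction energy in electronic energy between the separate, relaxed molecules of the two sides at B3LYP/def2-SVP//B3LYP-D3(BJ)/def2-SVP in the gas phase. Next comes a -36.3 kcal/mol reaction energy in electronic energy between the separate, relaxed molecules of the two sides at ωB97X-D/def2-SVP//B3LYP-D3(BJ)/def2-SVP in the gas phase. The sequence continues with a -30.2 kcal/mol reaction energy in electronic energy between the separate, relaxed molecules of the two sides at ωB97X-D/6-311+G(d,p)//B3LYP-D3(BJ)/def2-SVP in the gas phase. Then stands a -28.4 kcal/mol reaction energy in electronic energy between the separate, relaxed molecules of the two sides at ωB97X-D/def2-TZVP//B3LYP-D3(BJ)/def2-SVP in the gas phase. The final entry is a -31.3 kcal/mol reaction energy in electronic energy between the separate, relaxed molecules of the two sides at PBE0-D3(BJ)/def2-TZVP//B3LYP-D3(BJ)/def2-SVP in the gas phase.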